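How high is the barrier when these two meet, `C1CO[B:5]([CH2:2][CH:3]=[CH2:1])O1.FC(F)(F)[C:9](C(F)(F)F)=[O:6]>>FC(F)(F)[C:9](C(F)(F)F)([CH2:1][CH:3]=[CH2:2])[O:6][B:5]1OCCO1`, and what does the transition state look like?

On seeing the structures, the forecaster reasoned that the two trifluoromethyl groups would make the carbonyl carbon C9 exceptionally electrophilic. It reasoned that the same groups would make the carbonyl oxygen O6 a poorer donor. Before we follow that thought further, let us read the drawing slowly together.

The step drawn here, read from left to right, is an allylboration of a ketone with two like groups, in which the allyl group passes to the carbonyl carbon over a ring of six as boron passes to oxygen, giving a boron alkoxide.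

Partner A is `[CH2:1]=[CH:3][CH2:2][B:5]1OCCO1`, which bears C1, C2, C3 and B5, and partner B is `[O:6]=[C:9](C(F)(F)F)C(F)(F)F`, which bears O6 and C9.

Start with partner A. Boron B5 stands in a ring of five atoms with two oxygens and two carbons, and it carries the allyl chain through C2. C2 is joined to C3, and C3 is double-bonded to the terminal carbon C1. Partner B is a ketone whose carbonyl carbon C9 carries two trifluoromethyl groups and whose oxygen is O6. Now compare the two sides of the arrow. On the right, C1-C9 forms and B5-O6 forms, while C2-B5 breaks. C3-C2 rises to a double bond, C1-C3 drops to a single bond, and O6-C9 drops to a single bond. The ring of five stays on boron, and O6 becomes a third oxygen on B5.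

With that drawing in mind, we can go back to the forecast. The forecaster pictured a weaker contact of O6 to boron than for an ordinary ketone. The forecaster reasoned that the B5-O6 contact would activate the carbonyl. That contact should therefore be fairly advanced at the saddle point. C2-B5 should be only partly stretched there. The forecaster concluded that so reactive an electrophile would give an early transition state. It argued that the barrier from the complex should be mainly the cost of shaping the chair and of partly reorganising the bonds.

Now to the calculation, and to the route itself: the path runs in one stage. At the saddle point C1, C3, C2, B5, O6 and C9 form a ring of six atoms, laid out roughly as in the chair form of cyclohexane.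

Before any energy, one convention: what follows is free energy (harmonic, 1 M) at ωB97M-V/def2-TZVP on geometries from B3LYP-D3(BJ)/def2-SVP in the gas phase wherever nothing else is named, with each barrier counted from the complex of the two partners. The climb from that complex comes to an 18.2 kcal/mol barrier in free energy (harmonic, 1 M) above the complex of the two partners at ωB97M-V/def2-TZVP//B3LYP-D3(BJ)/def2-SVP in the gas phase. The blind forecast of 13.0 kcal/mol for the barrier in free energy (harmonic, 1 M) above the complex of the two partners at ωB97M-V/def2-TZVP//B3LYP-D3(BJ)/def2-SVP in the gas phase lies 5.2 kcal/mol under the calculated value. The whole step, end to end, comes with a -36.0 kcal/mol reaction energy in free energy (harmonic, 1 M) between the minima at the two ends of the path at ωB97M-V/def2-TZVP//B3LYP-D3(BJ)/def2-SVP in the gas phase.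

Where does the cost of the climb sit? Ask what each partner pays to take up its shape at the saddle point. The electronic distortion energy of partner A at B3LYP-D3(BJ)/def2-SVP in the gas phase, 16.7 kcal/mol, is larger than that of partner B, 12.8 kcal/mol. Set beside these stands an electronic interaction energy of -30.0 kcal/mol between the two distorted partners at the transition state at B3LYP-D3(BJ)/def2-SVP in the gas phase. Which pair of frontier orbitals stands nearer in energy? The gap from the HOMO of partner A to the LUMO of partner B at B3LYP-D3(BJ)/def2-SVP, 3.8 eV, is smaller than the gap from the HOMO of partner B to the LUMO of partner A at B3LYP-D3(BJ)/def2-SVP, 9.4 eV.

Now the lengths, bond by bond. On the boron side, the path opens with C2-B5 measuring 1.57 Å at the reactant end of the path, and the saddle point has C2-B5 measuring 1.66 Å at the transition state. The forecast of 1.75 Å for C2-B5 is 0.09 Å longer than the calculated value and counts as a hit. For the contact to oxygen, the product end of the path has B5-O6 measuring 1.36 Å at the product end of the path, and the saddle point has B5-O6 measuring 1.86 Å at the transition state. The forecast of 1.65 Å for B5-O6 is 0.21 Å shorter than the calculated value. At the saddle point the remaining new bond shows C1-C9 measuring 2.25 Å, and the product end has C1-C9 measuring 1.55 Å at the product end of the path.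

A second ruler is the bond order, and the charges are IAO charges and the bond orders are of Wiberg's kind, in the IAO basis, at B3LYP-D3(BJ)/def2-SVP. At the saddle point the forming bonds show a bond order of 0.30 for C1-C9 at the transition state and a bond order of 0.39 for B5-O6, and the breaking bond shows a bond order of 0.78 for C2-B5. The bonds of the allyl chain and the carbonyl show a bond order of 1.17 for C3-C2, a bond order of 1.59 for C1-C3 and a bond order of 1.56 for O6-C9. Charge has moved as well: partner A has given up 0.13 e of charge at the transition state, and partner B has taken up 0.13 e of charge at the transition state.

Each bond can also be placed on its own scale from start to finish. C1-C9 stands at 30% of its change in bond order at the transition state, and B5-O6 stands at 34% of its change in bond order. C2-B5 stands at 19% of its change in bond order. On average the three forming and breaking bonds stand at 28% of their change in bond order. The blind forecast that the transition state would be early holds: this is an early transition state.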